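`C[Si](C)(C)C[C@@H:1]([CH:2]=[CH2:9])[O:5][C:6]#[N:7]`

Two bonds carry the step: N7-C9 forms and O5-C1 breaks. In the reactant `C[Si](C)(C)C[C@@H:1]([CH:2]=[CH2:9])[O:5][C:6]#[N:7]` the carbon C1 holds three things: the oxygen O5 of the cyanate group, the vinyl group made of C2 and C9, and a methylene group that bears the trimethylsilyl group. O5 is joined to C6, and C6 is triply bonded to N7. In the product `C[Si](C)(C)C/[CH:1]=[CH:2]/[CH2:9][N:7]=[C:6]=[O:5]` the nitrogen N7 sits on C9, and the chain of N7, C6 and O5 is drawn with two double bonds. The other bonds are redrawn accordingly. C1-C2 rises to a double bond. C2-C9 drops to a single bond. C6-O5 rises to a double bond. N7-C6 is drawn triple on the one side and double on the other. At the saddle point the reacting atoms C1, C2, C9, N7, C6 and O5 form a ring of six atoms. The whole change reads `C[Si](C)(C)C[C@@H:1]([CH:2]=[CH2:9])[O:5][C:6]#[N:7]>>C[Si](C)(C)C/[CH:1]=[CH:2]/[CH2:9][N:7]=[C:6]=[O:5]`.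

The saddle point and the minima on both sides were optimised at B3LYP-D3(BJ)/def2-SVP, and the other levels are single points on those structures. How high is the barrier, and by how much does the number differ when another level evaluates the same structures? As to the convention, what follows is electronic energy at B3LYP-D3(BJ)/def2-SVP in the gas phase wherever nothing else is named, with each barrier counted from the reactant at its lowest located minimum.

The shifts come before the barriers themselves, with the change of basis set taken ahead of the change of functional. Going from B3LYP-D3(BJ)/def2-SVP to B3LYP-D3(BJ)/def2-TZVP//B3LYP-D3(BJ)/def2-SVP, in electronic energy in the gas phase, lowers the barrier, counted from the reactant at its lowest located minimum, by 2.5 kcal/mol. Going from B3LYP-D3(BJ)/def2-SVP to PBE0-D3(BJ)/def2-SVP//B3LYP-D3(BJ)/def2-SVP, in electronic energy in the gas phase, raises the barrier, counted from the reactant at its lowest located minimum, by 3.0 kcal/mol.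

For the barriers in that order of levels, with the saddle point and the minima on both sides kept as optimised at B3LYP-D3(BJ)/def2-SVP, the barrier in electronic energy above the reactant at its lowest located minimum in the gas phase comes to 10.6 kcal/mol at B3LYP-D3(BJ)/def2-SVP, 8.1 kcal/mol at B3LYP-D3(BJ)/def2-TZVP and 13.6 kcal/mol at PBE0-D3(BJ)/def2-SVP.

What does the step release between its two sides? The geometry's own level yields a -30.8 kcal/mol reaction energy in electronic energy between the separate, relaxed molecules of the two sides at B3LYP-D3(BJ)/def2-SVP in the gas phase. With the second basis set the calculation finds a -28.5 kcal/mol reaction energy in electronic energy between the separate, relaxed molecules of the two sides at B3LYP-D3(BJ)/def2-TZVP//B3LYP-D3(BJ)/def2-SVP in the gas phase. The third level returns a -33.1 kcal/mol reaction energy in electronic energy between the separate, relaxed molecules of the two sides at PBE0-D3(BJ)/def2-SVP//B3LYP-D3(BJ)/def2-SVP in the gas phase.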